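Question: which bonds change in the step `C[C:9]1=[CH:3][C:8](=O)[C@:1]1(C)c1ccoc1>>C/[C:9]([CH:3]=[C:8]=O)=[C:1](\C)c1ccoc1`, and what is its barrier?

As drawn, the reactant `C[C:9]1=[CH:3][C:8](=O)[C@:1]1(C)c1ccoc1` holds a four-membered carbon ring made of C1, C8, C3 and C9. C1 is the one saturated ring carbon. It is a quaternary stereocentre that bears a methyl group and a furan ring, and the furan ring is joined to it through a carbon one atom removed from the furan oxygen. The ring neighbours of C1 are C8 and C9. C8 is the carbonyl carbon of the ring ketone and bears the oxygen outside the ring. C3 bears the one hydrogen on the four-membered ring and stands between C8 and C9. C9 bears the other methyl group and is joined to C3 by the ring's carbon-carbon double bond.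

The step drawn here, read from left to right, is an electrocyclic ring opening of a cyclobutenone to a vinylketene.

C8-C1, the bond between the carbonyl carbon and the quaternary carbon, breaks, and this opens the ring. No bond forms between atoms that were apart in the reactant; the other three changes are changes of order along the chain that remains. C3-C9 drops to a single bond. C8-C3 rises to a double bond, and C9-C1 rises to a double bond. In the product `C/[C:9]([CH:3]=[C:8]=O)=[C:1](\C)c1ccoc1`, C8 bears two double bonds, one to C3 and one to oxygen, which make up the ketene unit. The new double bond C9-C1 carries a methyl group at each end, drawn cis, and C1 bears the furan ring and is no longer a stereocentre.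

Geometries from B3LYP-D3(BJ)/def2-SVP; on them electronic energies in the gas phase, barriers from the minimum at the reactant end of the path.

The barrier of this step: 27.3 kcal/mol at B3LYP-D3(BJ)/def2-SVP; 25.9 kcal/mol at B3LYP-D3(BJ)/def2-TZVP; the move, -1.4 kcal/mol.

In its class, 96 steps computed alike, the same change comes to -1.4 kcal/mol in the median and to between -1.9 kcal/mol and -1.1 kcal/mol in eight of ten: this step lies inside that span.

For a next step of this class computed alike: add the class's median to the barrier at B3LYP-D3(BJ)/def2-SVP and allow for 0.5 kcal/mol: in eight of ten or more of these steps the sum lay that near the barrier at B3LYP-D3(BJ)/def2-TZVP.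

On this step itself 27.3 kcal/mol with the median added gives 25.9 kcal/mol, 0.0 kcal/mol from the 25.9 kcal/mol at B3LYP-D3(BJ)/def2-TZVP: within that allowance; without the median added the miss is 1.4 kcal/mol; this step is one of the 96 steps counted.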